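`C[CH:3]=[C:1]=O.N#Cc1cccc([CH:7]=[O:8])c1`

Two bonds have to be made here: C3-C7 forms and C1-O8 forms. In the same step C3-C1 drops to a single bond and C7-O8 drops to a single bond. Nothing leaves: every atom of both partners is found in the product.

One partner is methylketene, `C[CH:3]=[C:1]=O`. C1 is the central carbon of its chain, with a double bond to C3 on one side and a double bond to its own oxygen on the other. C3 is the end carbon, and it carries one methyl group and one hydrogen.

The other partner is an aromatic aldehyde, `N#Cc1cccc([CH:7]=[O:8])c1`, a benzaldehyde with a cyano group on the ring. C7 is the aldehyde carbon and O8 is its oxygen. C7 carries one hydrogen and is attached directly to the benzene ring. The cyano group stands meta to that point of attachment, with one ring carbon between the two substituted positions, so it is on neither reacting atom and on no ring carbon next to one.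

The product is `C[C@@H:3]1[C:1](=O)[O:8][C@H:7]1c1cccc(C#N)c1`, built around a four-membered ring. Going round that ring one meets C3, C1, O8, C7 and then C3 again. The ring is a cyclic ester: C1 is its carbonyl carbon and keeps the oxygen it brought from methylketene, outside the ring, and O8 is the ring oxygen.

The methyl group stays on C3, which keeps its hydrogen and stands between C1 and C7. The aryl ring stays on C7, which keeps its hydrogen and stands next to O8, and the cyano group is still meta on that aryl ring. The methyl group and the aryl ring thus end up on neighbouring ring carbons. Both C3 and C7 are stereocentres in the product, and the structure is drawn as one defined stereoisomer.

A card of this reaction's class is counted over 40 reactions that we have computed ourselves, each with a path that joins its two ends; each is, as drawn, a [2+2] cycloaddition of a ketene with a carbonyl compound to a beta-lactone; all of them pair a monosubstituted ketene with an aromatic aldehyde. The level is ωB97M-V/def2-TZVP//B3LYP-D3(BJ)/def2-SVP in the gas phase, the energies are electronic, and a barrier counts from the separated molecules. The card's median barrier is 19.0 kcal/mol, and eight of ten of its barriers lie between 12.4 kcal/mol and 24.0 kcal/mol. How far such an estimate carries, the members show: left out in turn and given the median of the others, they are missed by 3.7 kcal/mol on the mean; for 30% of them the estimate lies within two kcal/mol. Left out in its turn, this reaction is given 19.0 kcal/mol. Its calculated barrier is 23.0 kcal/mol. This barrier lies inside the span in which eight of ten of the card's barriers lie. The estimate missed by 4.0 kcal/mol, too low; that is about as large as the card's mean error of 3.7 kcal/mol. At the saddle point, for C3-C7 the card's middle eight tenths run from 2.45 Å to 2.60 Å, the card's estimate is 2.54 Å, the calculated length 2.55 Å; for C1-O8 the card's middle eight tenths run from 1.62 Å to 1.78 Å, the card's estimate is 1.70 Å, the calculated length 1.64 Å. Judged by how far the bond changes have come, the transition state is central.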